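`Clc1cccc([N:5]=[N+:7]=[N-:2])c1.COC(=O)[CH:9]=[CH2:4]`

Bonds to make: N5-C9 and N2-C4, in `Clc1cccc([N:5]=[N+:7]=[N-:2])c1.COC(=O)[CH:9]=[CH2:4]>>COC(=O)[C@@H:9]1[N:5](c2cccc(Cl)c2)[N:7]=[N:2][CH2:4]1`. As drawn, nothing has to break. C9-C4 drops to a single bond, and N5-N7 drops to a single bond. N5 carries the chlorophenyl ring, C9 carries the ester group, and C4 is the methylene end of the alkene. In the product, C9, N5, N7, N2 and C4 make up a ring of five atoms, with N2 and N7 double-bonded. As drawn, from left to right, this step is a 1,3-dipolar cycloaddition of an azide to an alkene.

The saddle point and the minima on both sides were optimised at B3LYP-D3(BJ)/def2-SVP in gas phase, and every other level here is a single point on those structures. At the saddle point the reacting atoms form a ring of five atoms, and the arrangement is s-cis: the carbonyl group on C9 has its oxygen on the same side of its bond to C9 as the double bond C9-C4.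

Open questions for these notes: how high is the barrier at each level, what is the reaction energy at each, and how far does each barrier stand from the value at the geometry's own level? Unless the sentence names something else, read every energy as electronic energy at B3LYP-D3(BJ)/def2-SVP in the gas phase and every barrier as measured from the separated molecules.

Start with the geometry's own level, which has an 8.6 kcal/mol barrier above the separated molecules, in electronic energy at B3LYP-D3(BJ)/def2-SVP in the gas phase. Another basis set comes next, with a 7.2 kcal/mol barrier above the separated molecules, in electronic energy at B3LYP-D3(BJ)/6-31G(d)//B3LYP-D3(BJ)/def2-SVP in the gas phase. Back on the basis set of the optimisation, a second functional brings an 8.6 kcal/mol barrier above the separated molecules, in electronic energy at PBE0-D3(BJ)/def2-SVP//B3LYP-D3(BJ)/def2-SVP in the gas phase. A third functional comes with a 12.3 kcal/mol barrier above the separated molecules, in electronic energy at M06-2X/6-31G(d)//B3LYP-D3(BJ)/def2-SVP in the gas phase. The fourth functional comes with two basis sets. On the basis set of the optimisation it has a 13.2 kcal/mol barrier above the separated molecules, in electronic energy at ωB97X-D/def2-SVP//B3LYP-D3(BJ)/def2-SVP in the gas phase. On the other one, the saddle point sits at a 14.6 kcal/mol barrier above the separated molecules, in electronic energy at ωB97X-D/6-311+G(d,p)//B3LYP-D3(BJ)/def2-SVP in the gas phase.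

Now the reaction energies, in the same order of levels. The geometry's own level has a reaction energy that comes to -26.6 kcal/mol between the separate, relaxed molecules of the two sides, in electronic energy at B3LYP-D3(BJ)/def2-SVP in the gas phase. The next entry is a reaction energy that comes to -27.9 kcal/mol between the separate, relaxed molecules of the two sides, in electronic energy at B3LYP-D3(BJ)/6-31G(d)//B3LYP-D3(BJ)/def2-SVP in the gas phase. The second functional brings a reaction energy that comes to -34.4 kcal/mol between the separate, relaxed molecules of the two sides, in electronic energy at PBE0-D3(BJ)/def2-SVP//B3LYP-D3(BJ)/def2-SVP in the gas phase. With the third functional, the calculation has a reaction energy that comes to -32.8 kcal/mol between the separate, relaxed molecules of the two sides, in electronic energy at M06-2X/6-31G(d)//B3LYP-D3(BJ)/def2-SVP in the gas phase. The fourth functional has a reaction energy that comes to -33.2 kcal/mol between the separate, relaxed molecules of the two sides, in electronic energy at ωB97X-D/def2-SVP//B3LYP-D3(BJ)/def2-SVP in the gas phase. Its other basis set brings a reaction energy that comes to -29.5 kcal/mol between the separate, relaxed molecules of the two sides, in electronic energy at ωB97X-D/6-311+G(d,p)//B3LYP-D3(BJ)/def2-SVP in the gas phase.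

Then the shifts of the barrier, each against the geometry's own level. Basis set to start with: in electronic energy in the gas phase, the change from B3LYP-D3(BJ)/def2-SVP to B3LYP-D3(BJ)/6-31G(d)//B3LYP-D3(BJ)/def2-SVP lowers the barrier, counted from the separated molecules, by 1.4 kcal/mol. For the second functional, in electronic energy in the gas phase, the change from B3LYP-D3(BJ)/def2-SVP to PBE0-D3(BJ)/def2-SVP//B3LYP-D3(BJ)/def2-SVP moves the barrier, counted from the separated molecules, by 0.0 kcal/mol: the two values count as about the same. For the third, in electronic energy in the gas phase, the change from B3LYP-D3(BJ)/def2-SVP to M06-2X/6-31G(d)//B3LYP-D3(BJ)/def2-SVP raises the barrier, counted from the separated molecules, by 3.7 kcal/mol. For the fourth, on the basis set of the optimisation, in electronic energy in the gas phase, the change from B3LYP-D3(BJ)/def2-SVP to ωB97X-D/def2-SVP//B3LYP-D3(BJ)/def2-SVP raises the barrier, counted from the separated molecules, by 4.6 kcal/mol. And on its other basis set, in electronic energy in the gas phase, the change from B3LYP-D3(BJ)/def2-SVP to ωB97X-D/6-311+G(d,p)//B3LYP-D3(BJ)/def2-SVP raises the barrier, counted from the separated molecules, by 6.0 kcal/mol.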